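How high is the barrier when this diazo compound meets this thiocarbonyl compound, and what should I allow for on the next step of its kind?

Let us begin with the groups that sit on and next to the reacting atoms, as the reaction draws them: `C[C:2](C#N)=[N+:3]=[N-:4].C1CC[C:7](=[S:9])C1>>C[C@@:2]1(C#N)[N:3]=[N:4][C:7]2(CCCC2)[S:9]1`. As drawn, from left to right, this step is a 1,3-dipolar cycloaddition of a diazo compound to a thiocarbonyl group.

Take the diazo compound. Its carbon C2 carries a methyl group and a cyano group, and it has no hydrogen. C2 is joined by a double bond to N3, and N3 by a double bond to the terminal atom N4. The formal charges stand on these two nitrogens: plus on N3, minus on N4. N4 bears nothing beyond N3.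

The other molecule is a ring of five carbon atoms, and C7 is one of them. C7 carries S9 by a double bond, and its two ring neighbours are methylene groups. S9 is terminal, bearing nothing beyond C7. C7 has no hydrogen either.

Now the bonds. Two bonds form: C2-S9 joins the diazo carbon to the sulfur, and N4-C7 joins the terminal nitrogen to the thiocarbonyl carbon. C2-N3 drops to a single bond, and S9-C7 drops to a single bond. N3-N4 is drawn as a double bond on both sides of the arrow. The methyl group, the cyano group and the carbon ring are drawn alike on both sides.

New in the product is a ring of five atoms, C2, N3, N4, C7 and S9, and both formal charges are gone. C2 now bears four different substituents, S9, N3, the methyl group and the cyano group, and is drawn with one configuration. C7 now bears S9 and N4 and belongs to both rings.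

On geometries from B3LYP-D3(BJ)/def2-SVP throughout: electronic energies in the gas phase, with barriers from the separated molecules. From B3LYP-D3(BJ)/def2-SVP to ωB97M-V/def2-TZVP this step's barrier goes from 5.3 kcal/mol to 9.0 kcal/mol: by +3.7 kcal/mol. That move has a median of +4.0 kcal/mol in its class (30 steps computed alike) and runs from +3.2 kcal/mol to +4.8 kcal/mol in eight of ten: this step lies inside that span. For a next step of this class computed alike: add the class's median to the barrier at B3LYP-D3(BJ)/def2-SVP and allow for 0.8 kcal/mol: in eight of ten or more of these steps the sum lay that near the barrier at ωB97M-V/def2-TZVP. For this step the sum is 9.3 kcal/mol and the barrier at ωB97M-V/def2-TZVP 9.0 kcal/mol: 0.3 kcal/mol apart, within the allowance; taken as it is, the barrier at B3LYP-D3(BJ)/def2-SVP misses that at ωB97M-V/def2-TZVP by 3.7 kcal/mol; this step is one of the 30 steps counted.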